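A: Which bonds have to be made and broken in `CC(=O)[CH:5]=[N+:3]=[N-:9].C[C:1](C)=[S:2]>>CC(=O)[C@@H:5]1[N:3]=[N:9][C:1](C)(C)[S:2]1`, and between which labelled atoms?

B: Two bonds have to be made, C5-S2 and N9-C1, and no bond is lost outright: C5-N3 and S2-C1 each drop to a single bond. The step drawn here, read from left to right, is a 1,3-dipolar cycloaddition of a diazo compound to a thiocarbonyl group.

Take the molecules one at a time. In the diazo compound `CC(=O)[CH:5]=[N+:3]=[N-:9]`, C5 is the carbon end of a chain of three atoms. It bears one hydrogen and an acetyl group, and it has a double bond to N3. N3 stands in the middle of the chain, carries the formal positive charge and has a double bond to each neighbour. N9 is the nitrogen end, carries the formal negative charge and bears nothing else. The acetyl group is drawn the same on both sides of the arrow.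

In `C[C:1](C)=[S:2]`, C1 carries two methyl groups and a double bond to S2. S2 is the end of that double bond and bears nothing else. This molecule has no formal charges.

Now pair the ends. The chain offers C5 and N9, the double bond offers S2 and C1, and the drawing joins C5 to S2 and N9 to C1. N3-N9 is drawn as a double bond on both sides of the arrow.

At the saddle point the reacting atoms form a ring of five atoms, and the acetyl group's carbonyl is s-cis to the reacting C5-N3 double bond.

What is new in `CC(=O)[C@@H:5]1[N:3]=[N:9][C:1](C)(C)[S:2]1` is a five-membered ring of C5, N3, N9, C1 and S2, with no formal charges. C5 now bears hydrogen, the acetyl group, N3 and S2, and it is drawn as a stereocentre. C1 now bears its two methyl groups, N9 and S2.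

Counted from the separated molecules: electronic energies, gas phase, geometries from B3LYP-D3(BJ)/def2-SVP throughout. This step's barrier is 11.7 kcal/mol at M06-2X/def2-TZVP and 10.7 kcal/mol at ωB97M-V/def2-TZVP: it moves by -1.0 kcal/mol. Eight of ten of the 34 steps of its class computed alike show a move between -1.7 kcal/mol and -0.5 kcal/mol, with a median of -1.2 kcal/mol: this step lies inside that span. The barrier at M06-2X/def2-TZVP with the class's median added came within 0.7 kcal/mol of the barrier at ωB97M-V/def2-TZVP in eight of ten or more of these steps: allow for as much on a next step of the class. For this step too the sum came within the allowance: 10.5 kcal/mol, 0.2 kcal/mol from its barrier at ωB97M-V/def2-TZVP; without the median added the miss is 1.0 kcal/mol; this step is itself among the 34 steps counted.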